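Which bonds have to be made and broken in `C[C:1]#[N+:7][S-:9].CC[C:6](C1CC1)=[O:2]>>CC[C@@:6]1(C2CC2)[S:9][N:7]=[C:1](C)[O:2]1`, and what does the calculation say about its barrier?

Two bonds have to be made, C1-O2 and S9-C6, and C1-N7 and O2-C6 each give up a bond while their atoms stay joined. The step drawn here, read from left to right, is a 1,3-dipolar cycloaddition of a nitrile sulfide to a carbonyl group.

Let us take the molecules one at a time. In the nitrile sulfide `C[C:1]#[N+:7][S-:9]`, a methyl group sits on C1, N7 carries a formal plus charge and S9 a formal minus charge. The other partner, `CC[C:6](=[O:2])C1CC1`, is a ketone whose carbonyl carbon C6 carries an ethyl group and a cyclopropyl group, with O2 doubly bonded to it. Now join them: the sulfur end of the nitrile sulfide attaches to the carbonyl carbon, and C1 attaches to the carbonyl oxygen. C1-N7, drawn triple in the nitrile sulfide, is drawn double in the product, and O2-C6 drops to a single bond. The product `CC[C@:6]1(C2CC2)[O:2][C:1](C)=[N:7][S:9]1` is drawn with no formal charges. Its new five-membered ring runs through C6, S9, N7, C1 and O2. In that ring, C1 keeps its methyl group. C6 now bears four different groups, and the product is drawn as one configuration at that centre.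

Nothing was optimised in a solvent model: the gas-phase geometries are kept, and the energy in such a model is computed on them as they are; a barrier is counted from the separated molecules; barriers are told in electronic energy, at B3LYP-D3(BJ)/def2-SVP. This step's barrier is 5.2 kcal/mol in the gas phase and 8.0 kcal/mol in a conductor-like polarizable continuum model of toluene, and the shift is +2.8 kcal/mol. Among the steps counted for the class, 52 in all, a median shift of +1.9 kcal/mol is found, and a span of +1.2 kcal/mol to +2.7 kcal/mol for eight of ten; this step, itself counted, lies above that span. As for a further step of this class, add 1.9 kcal/mol to the value in the gas phase, and the result estimates that step's barrier in the conductor-like model of toluene; that estimate has a margin of 0.8 kcal/mol, the farthest that the span runs from its median; such a margin leaves the continuum model's own error aside. On the present step 5.2 kcal/mol plus 1.9 kcal/mol comes out at 7.1 kcal/mol, while the conductor-like model of toluene gives 8.0 kcal/mol, a distance of 0.9 kcal/mol, outside the margin; the barrier in the gas phase, left as it is, lies 2.8 kcal/mol from the value computed in the conductor-like model of toluene.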